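`[N-:1]=[N+:3]=[O:4].C[C:6]#[C:7]c1cccc(C#N)c1`

Two bonds have to be made in this step, O4-C7 and N1-C6, and you can read them straight off the reaction as drawn: `[N-:1]=[N+:3]=[O:4].C[C:6]#[C:7]c1cccc(C#N)c1>>C[c:6]1[n:1][n:3][o:4][c:7]1-c1cccc(C#N)c1`. Is any bond drawn as breaking? None is. The chain of N1, N3 and O4 stays intact, and C6 stays joined to C7. In the drawing, N1 carries the negative formal charge and N3 the positive one. C6 bears the methyl group, and C7 bears the benzene ring with its cyano group. How do the ends pair up? O4 goes to C7, and N1 goes to C6. At the transition state the reacting atoms form a ring of five atoms: N1, N3, O4, C7 and C6.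

As drawn, from left to right, this step is a 1,3-dipolar cycloaddition of nitrous oxide to an alkyne.

Now, what do you mean when you say "the barrier" of this one saddle point? Which kind of energy do you take, counted from where, and at which level? How far does the number move when the level changes? Let us fix a reference. We begin with the setting, unless another is named: electronic energy, ωB97M-V/def2-TZVP//B3LYP-D3(BJ)/def2-SVP, the gas phase, with a barrier measured from the separated molecules. Here the step has a barrier of 30.3 kcal/mol above the separated molecules, in electronic energy at ωB97M-V/def2-TZVP//B3LYP-D3(BJ)/def2-SVP in the gas phase.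

Is that the barrier, then? It is one correct way of quoting it. What do other levels give for the same structures? Keeping the structures of the saddle point and of the minima on both sides as B3LYP-D3(BJ)/def2-SVP gave them, the barrier in electronic energy above the separated molecules in the gas phase is 24.9 kcal/mol at B3LYP-D3(BJ)/def2-SVP, 30.5 kcal/mol at M06-2X/6-311+G(d,p), 33.7 kcal/mol at M06-2X/def2-TZVP, 29.9 kcal/mol at ωB97X-D/def2-SVP and 30.3 kcal/mol at ωB97M-V/def2-TZVP.

You can also set each of these against the level that produced the geometries. Set against B3LYP-D3(BJ)/def2-SVP, M06-2X/6-311+G(d,p)//B3LYP-D3(BJ)/def2-SVP raises the barrier, counted from the separated molecules, by 5.6 kcal/mol; both barriers are in electronic energy in the gas phase. Next, set against B3LYP-D3(BJ)/def2-SVP, M06-2X/def2-TZVP//B3LYP-D3(BJ)/def2-SVP raises the barrier, counted from the separated molecules, by 8.8 kcal/mol; both barriers are in electronic energy in the gas phase. Then, set against B3LYP-D3(BJ)/def2-SVP, ωB97X-D/def2-SVP//B3LYP-D3(BJ)/def2-SVP raises the barrier, counted from the separated molecules, by 5.0 kcal/mol; both barriers are in electronic energy in the gas phase.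

Where does the step lead, once you are past the saddle point? The path has a -38.6 kcal/mol reaction energy between the minima at the two ends of the path, in electronic energy at B3LYP-D3(BJ)/def2-SVP in the gas phase. The same path has a -40.9 kcal/mol reaction energy between the minima at the two ends of the path, in electronic energy at ωB97M-V/def2-TZVP//B3LYP-D3(BJ)/def2-SVP in the gas phase.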